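Which groups sit on the reacting atoms of this step, and which bonds change between those atoms?

Let us begin with the reaction as drawn: `C/[N:7]=[N+:9](\C)[N-:4]C(=O)C(F)F.CC(=O)[C:5]#[CH:8]>>CC(=O)[C:5]1=[CH:8][N:7](C)[N:9](C)[N:4]1C(=O)C(F)F`.

The step drawn here, read from left to right, is a 1,3-dipolar cycloaddition of an azimine to an alkyne.

Look at the azimine, a chain of three nitrogens. Its end atom N7 carries a methyl group and is doubly bonded to the central N9, which carries the second methyl group and the formal positive charge. The other end atom, N4, bears the formal negative charge and a difluoroacetyl group, with the carbonyl carbon of that group attached directly to N4. The alkyne is a methyl ketone. C5 carries the acetyl group, C8 carries one hydrogen, and C8-C5 is the triple bond.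

Two bonds form. N7-C8 joins the methyl-bearing end of the chain to the hydrogen-bearing alkyne carbon, and N4-C5 joins the acylated nitrogen to the acetyl-bearing alkyne carbon. N7-N9 drops to a single bond, and C8-C5 is a double bond in the product. That product is a ring of five atoms, three nitrogens in a row and two carbons, and it is drawn with no formal charges. The acetyl group on C5 now stands next to the difluoroacetyl group on N4.

Barriers are told in electronic energy, at B3LYP-D3(BJ)/def2-SVP; every structure stays as optimised in the gas phase; a solvent model changes the energy alone; every barrier is taken from the separated molecules.

For this step a barrier of 5.5 kcal/mol in a conductor-like polarizable continuum model of acetonitrile stands beside one of 4.4 kcal/mol in the SMD (solvation model based on density) continuum model of acetonitrile: the change of model shifts the barrier by -1.1 kcal/mol.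

With 418 steps of this class counted, the median shift of the barrier is -1.0 kcal/mol; eight of ten lie between -1.5 kcal/mol and -0.5 kcal/mol; this step is one of the counted; it lies within that span.

Should a further step of the class come up, take 1.0 kcal/mol off the value in the conductor-like model of acetonitrile, and the result estimates that step's barrier in the SMD model of acetonitrile, plus or minus 0.5 kcal/mol, the farthest that the span runs from its median; that margin is on the change of model alone.

With this step's own numbers the rule reads 5.5 kcal/mol less 1.0 kcal/mol, or 4.5 kcal/mol; the barrier computed in the SMD model of acetonitrile is 4.4 kcal/mol; the two lie 0.1 kcal/mol apart, inside the margin; had nothing been taken off, 1.1 kcal/mol would lie between the two. For steps of this kind the more reliable ωB97M-V/def2-TZVP puts the gas-phase barrier about 6 kcal/mol higher than B3LYP-D3(BJ)/def2-SVP does.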